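Which groups sit at the reacting atoms of `COc1ccc([C:2]2=[C:5](C#N)[C@H:7]3O[C@@H:1]2[CH:3]=[CH:9]3)cc1`? An oxygen bridge links C1 and C7, and each of these two carbons carries one hydrogen. Two carbon bridges also run between them. One is the double bond between C2 and C5: C2, next to C1, carries the methoxyphenyl group, and C5, next to C7, carries the cyano group. The other is the double bond between C3 and C9, with C3 next to C1 and C9 next to C7, and it carries hydrogens alone. Both bridges hang on the same two carbons, so either of them can leave.

What does each departure demand? In one path C7-C5 and C1-C2 break. The substituted bridge departs as an alkyne that keeps both groups, and bare furan remains: `COc1ccc([C:2]2=[C:5](C#N)[C@H:7]3O[C@@H:1]2[CH:3]=[CH:9]3)cc1>>COc1ccc([C:2]#[C:5]C#N)cc1.o1[cH:7][cH:9][cH:3][cH:1]1`. In the other path C7-C9 and C1-C3 break. The bare bridge departs as acetylene, and a furan remains with the methoxyphenyl and cyano groups on neighbouring carbons: `COc1ccc([C:2]2=[C:5](C#N)[C@@H:7]3O[C@H:1]2[CH:3]=[CH:9]3)cc1>>COc1ccc(-[c:2]2[c:5](C#N)[cH:7]o[cH:1]2)cc1.[CH:9]#[CH:3]`. The reactants drawn for the two paths are mirror images, but either enantiomer can take either path.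

Which departure should have the lower barrier? The forecaster reasoned that the difference would lie in the departing alkyne. The forecaster pictured a polarised transition state, with the diene part as donor and the departing bridge as acceptor. It reasoned that the substituted bridge would be stabilised as it took on alkyne character, with the cyano group drawing electron density from the forming triple bond and the aryl group conjugating with it. The forecaster argued that bare acetylene would offer none of that. The forecaster expected that the path losing the substituted bridge would have the clearly lower barrier, and it also guessed how wide the gap would be.

Unless something else is named, an energy here is an electronic energy at ωB97M-V/def2-TZVP on geometries from B3LYP-D3(BJ)/def2-SVP in the gas phase, and a barrier is counted from the reactant at its lowest located minimum. On the order of the two barriers, the blind forecast that the loss of more substituted bridge path would have the lower barrier holds: the barrier in electronic energy above the reactant at its lowest located minimum at ωB97M-V/def2-TZVP//B3LYP-D3(BJ)/def2-SVP in the gas phase on the loss of less substituted bridge path, 44.0 kcal/mol, is higher than that on the loss of more substituted bridge path, 40.2 kcal/mol. The blind forecast of 7.0 kcal/mol for the gap by which the loss of more substituted bridge path would lie below the other, both barriers taken in electronic energy above the reactant at its lowest located minimum at ωB97M-V/def2-TZVP//B3LYP-D3(BJ)/def2-SVP in the gas phase, came out 3.2 kcal/mol too large.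

How far has each path gone at its saddle point? The bond orders are of Wiberg's kind, in the IAO basis, at B3LYP-D3(BJ)/def2-SVP. For the departing substituted bridge, the calculation has this geometry: C7-C5 at the transition state of the loss of more substituted bridge path, 2.24 Å, is longer than C1-C2, 2.08 Å. On average the two breaking bonds stand at 60% of their change in bond order at the transition state of the loss of more substituted bridge path.

Then the bare bridge: C7-C9 at the transition state of the loss of less substituted bridge path, 2.16 Å, and C1-C3, 2.19 Å, are about the same, and C1-C3 and C7-C9 are about equally far along at the transition state of the loss of less substituted bridge path. On average the two breaking bonds stand at 61% of their change in bond order at the transition state of the loss of less substituted bridge path.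

What do the two barriers come to, set side by side? The loss of more substituted bridge path is favoured over the loss of less substituted bridge path, of the paths computed: the barrier in electronic energy above the reactant at its lowest located minimum at ωB97M-V/def2-TZVP//B3LYP-D3(BJ)/def2-SVP in the gas phase of the loss of less substituted bridge path lies 3.8 kcal/mol above that of the loss of more substituted bridge path.

What sets the two transition states apart? One measure is the progress of the breaking bonds: the mean share of their change in bond order that the two breaking bonds have made at the transition state of the loss of more substituted bridge path, 60%, and that at the transition state of the loss of less substituted bridge path, 61%, are about the same. Their position along the path is a second: the transition state is late in both paths. The two breaking bonds of each path can also be set against each other: the synchronicity at the transition state of the loss of more substituted bridge path, 0.91, is smaller than that at the transition state of the loss of less substituted bridge path, 0.99.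

The end points of the two paths come next: the reaction energy in electronic energy between the separate, relaxed molecules of the two sides at ωB97M-V/def2-TZVP//B3LYP-D3(BJ)/def2-SVP in the gas phase on the loss of more substituted bridge path, 17.3 kcal/mol, is lower than that on the loss of less substituted bridge path, 20.2 kcal/mol.

The calculation also gives both barriers at the level of the geometries: the barrier in electronic energy above the reactant at its lowest located minimum at B3LYP-D3(BJ)/def2-SVP in the gas phase on the loss of less substituted bridge path, 40.4 kcal/mol, is higher than that on the loss of more substituted bridge path, 33.5 kcal/mol.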